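At the reactant end of the path I have two molecules, with every bond as drawn on the left of this scheme: `C[C:2]#[N+:4][CH2-:1].C/[CH:3]=[CH:8]\OC(F)(F)F>>C[C:2]1=[N:4][CH2:1][C@H:3](C)[C@@H:8]1OC(F)(F)F`. The step drawn here, read from left to right, is a 1,3-dipolar cycloaddition of a nitrile ylide to an alkene.

I start with the reacting ends, then trace the labels across the arrow. Take the left side to begin with. In `[CH2-:1][N+:4]#[C:2]C`, C1 is the methylene end with the formal negative charge and is bonded to N4, which holds the formal positive charge. C2 and N4 are joined by a triple bond, and C2 carries a methyl group. In `C/[CH:3]=[CH:8]\OC(F)(F)F`, the double bond is C8-C3: C3 carries a methyl group, C8 carries the trifluoromethoxy group, and the two groups are drawn on the same side.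

Now the right side. The product holds a five-membered ring with a carbon-nitrogen double bond. Walking round that ring from C2, I meet N4, C1, C3 and C8, then C2 again. Two bonds form, C2-C8 and C1-C3, and C8-C3 drops to a single bond. The methyl group stays on C3, the trifluoromethoxy group stays on C8, and these two carbons are the stereocentres of the ring.

For numbers I go to the calculation, where the level is B3LYP-D3(BJ)/def2-SVP in the gas phase, the energies are given in electronic energy and a barrier is counted from the complex of the two partners, unless something else is named. When I talk about bonds, charges are IAO charges and bond orders are Wiberg bond orders in the IAO basis.

The atoms to watch are the pairs C2 and C8, and C1 and C3: at 25% of the stretch of the path in which the bonds change, the electronic energy at B3LYP-D3(BJ)/def2-SVP in the gas phase is 9.1 kcal/mol above the complex of the two partners, with C2-C8 at 2.53 Å (bond order 0.11), C1-C3 at 2.78 Å (0.10).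

The top of the climb comes out as a barrier of 10.7 kcal/mol above the complex of the two partners, in electronic energy at B3LYP-D3(BJ)/def2-SVP in the gas phase. A second method on the same structures gives a barrier of 11.5 kcal/mol above the complex of the two partners, in electronic energy at ωB97M-V/def2-TZVP//B3LYP-D3(BJ)/def2-SVP in the gas phase.

Where does the transition state lie? The transition state comes at 42% of the stretch of the path in which the bonds change. How far have C2-C8 and C1-C3 come there? At the transition state the two forming bonds stand, on average, at 24% of their change in bond order; under 40% counts as early and over 60% as late, so it is early; the per cent of the stretch measures something else, the place on the way. Does one of them stand ahead of the other at that point? At the transition state, C2-C8 and C1-C3 are about equally far along. And do the two new bonds change together or one after the other? Along the path C1-C3 and C2-C8 change together. The calculation also describes the whole change plainly: along the path the bonds change in one stage. Bond by bond, C2-C8 reaches half of its change at 59% of the stretch of the path in which the bonds change, and C1-C3 reaches half of its change at 59% of that stretch.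

Now the same four carbons again, C2, C8, C1 and C3: at 99% of the stretch of the path in which the bonds change, the electronic energy at B3LYP-D3(BJ)/def2-SVP in the gas phase is 48.5 kcal/mol below the complex of the two partners, with C2-C8 at 1.70 Å (bond order 0.90), C1-C3 at 1.70 Å (0.93).

The path goes on beyond the point at 99% of that stretch: the energy there is still 16.9 kcal/mol above the minimum at the product end of the path. The step has a reaction energy that comes to -65.4 kcal/mol between the minima at the two ends of the path, in electronic energy at B3LYP-D3(BJ)/def2-SVP in the gas phase. On the same geometries the more reliable ωB97M-V/def2-TZVP gives this step a reaction energy of -74.0 kcal/mol.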